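`CC([CH:9]=[CH2:1])[CH2:5][C:8](=O)[NH2:7]>>CC([CH:9]([CH3:1])[NH2:7])[CH:5]=[C:8]=O`

What happens to the charge on the terminal alkene carbon C1 and on the amide nitrogen N7 on the way through the transition state?

The starting molecule `CC([CH:9]=[CH2:1])[CH2:5][C:8](=O)[NH2:7]` is a primary amide whose chain carries a methyl branch and ends in a vinyl group. The product `CC([CH:9]([CH3:1])[NH2:7])[CH:5]=[C:8]=O` is a ketene with a primary amine on the carbon that was the inner alkene carbon. Two bonds form: C1-H5 forms and N7-C9 forms. Two bonds break: C5-H5 breaks and C8-N7 breaks. In the drawing C5-C8 rises to a double bond and C9-C1 drops to a single bond. The reacting atoms H5, C5, C8, N7, C9 and C1 form a ring of six atoms at the transition state.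

The Wiberg bond orders (IAO basis, at B3LYP-D3(BJ)/def2-SVP) of the bonds that change, each at the reactant end of the path, at the transition state and at the product end: C1-H5 0.00, 0.22, 0.96; N7-C9 0.01, 0.85, 1.01; C5-H5 0.94, 0.68, 0.00; C8-N7 1.22, 0.73, 0.11; C5-C8 0.96, 1.12, 1.69; C9-C1 1.95, 1.09, 1.02.

The hydrogen H5 travels from the methylene carbon next to the carbonyl group to the alkene end, and the amino group travels from the carbonyl carbon to the inner alkene carbon. The synchronicity at the transition state is 0.70: it is counted only over the bonds that form or break (C1-H5, N7-C9, C5-H5 and C8-N7), not over those that only change their order, and 1 would mean that all of them have gone through the same share of their change in bond order.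

The IAO charges on the named atoms, at B3LYP-D3(BJ)/def2-SVP, in e, each at the reactant end of the path, at the transition state and at the product end: H5 0.14, 0.17, 0.14; C5 -0.29, -0.33, -0.38; C8 0.43, 0.42, 0.41; N7 -0.49, -0.29, -0.51; C9 -0.12, 0.01, 0.02; C1 -0.31, -0.67, -0.38.

C1 is the methylene end of the vinyl group, bonded to C9 in the reactant, and it becomes a methyl carbon once H5 is attached. N7 is the nitrogen of the amino group, bonded to the carbonyl carbon C8 in the amide and to C9 in the amine. In the calculation, C1 is more negative at the transition state than at either end of the path: by 0.36 e than at the reactant end, by 0.29 e than at the product end; N7 is more positive at the transition state than at either end of the path: by 0.20 e than at the reactant end, by 0.22 e than at the product end.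

The passage of H5 and of the amino group through the ring of six atoms has its price, and the calculation finds a barrier in electronic energy above the minimum at the reactant end of the path at ωB97M-V/def2-TZVP//B3LYP-D3(BJ)/def2-SVP in the gas phase that comes to 84.2 kcal/mol.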